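`[CH2:7]=[S+:5][O-:3].FC(F)(F)[C:8]#[CH:6]>>FC(F)(F)[C:8]1=[CH:6][CH2:7][S:5][O:3]1`

`[CH2:7]=[S+:5][O-:3].Fc1c(F)c(F)c([C:8]#[CH:6])c(F)c1F>>Fc1c(F)c(F)c([C:8]2=[CH:6][CH2:7][S:5][O:3]2)c(F)c1F`

One class holds both reactions shown: taken from left to right as drawn, either one is a 1,3-dipolar cycloaddition of a sulfine (a thiocarbonyl oxide) to an alkyne.

In both the trifluoromethyl member and the pentafluorophenyl member, the left-hand side holds the same sulfine: the methylene carbon C7 is doubly bonded to S5, and S5 carries O3, with a formal positive charge on S5 and a formal negative charge on O3. Beside it stands a terminal alkyne, whose triple bond joins C6, which bears a hydrogen, to C8, which bears the varied group. The right-hand side of each reaction is one molecule with a ring of five atoms, running O3, S5, C7, C6, C8 and closing from C8 to O3. Two bonds form, the same two in both members: C7-C6 and O3-C8. The C7-S5 bond drops to a single bond. The triple bond C6-C8 stands as a double bond on the right-hand side. The formal charges on S5 and O3 are gone. The one group that is changed is the substituent on C8: in the trifluoromethyl member a carbon bearing three fluorine atoms, in the pentafluorophenyl member a six-membered carbon ring bearing five fluorine atoms. On both sides this group is bonded directly to C8, an atom whose bonds change.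

The same structures, those optimised at B3LYP-D3(BJ)/def2-SVP, are used at both levels; both reaction energies are defined alike: the difference between the separate, relaxed molecules of the two sides, with the left-hand side subtracted; a difference of 1.0 kcal/mol or less is too close to call; above that, the lower reaction energy is the more negative or less positive one; only the level changes; the reaction energies stay electronic and in the gas phase. The reaction energies at B3LYP-D3(BJ)/def2-SVP are -69.7 kcal/mol (the trifluoromethyl member) and -64.2 kcal/mol (the pentafluorophenyl member), so that the trifluoromethyl member lies 5.5 kcal/mol lower. At ωB97M-V/def2-TZVP the trifluoromethyl member shows a reaction energy of -56.5 kcal/mol, the pentafluorophenyl member one of -51.4 kcal/mol; the trifluoromethyl member's reaction energy is the lower of the two, by 5.1 kcal/mol. The pentafluorophenyl member's reaction energy less the trifluoromethyl member's equals the energy of an exchange on paper, in which the pentafluorophenyl member's reaction runs forwards and the trifluoromethyl member's backwards. The trifluoromethyl member's reaction energy shifts by +13.2 kcal/mol between B3LYP-D3(BJ)/def2-SVP and ωB97M-V/def2-TZVP; the pentafluorophenyl member's shifts by +12.8 kcal/mol; that takes the difference from +5.5 kcal/mol to +5.1 kcal/mol: a change of 0.4 kcal/mol. For 566 pairs from 461 reactions of the class, a pair's difference changes by a median of 0.6 kcal/mol, against 11.6 kcal/mol for a reaction energy alone, both as sizes; in eight pairs out of ten the change is 1.8 kcal/mol or less; of 435 pairs with a lower member at B3LYP-D3(BJ)/def2-SVP, that member is still the lower at ωB97M-V/def2-TZVP in 374, the other one in none, and the call is too close in 61; this pair was itself counted. On a further pair from this class, the difference at B3LYP-D3(BJ)/def2-SVP is kept as the estimate at ωB97M-V/def2-TZVP, with 1.8 kcal/mol either way covering eight cases out of ten; the ranking is kept in 374 of 435 ranked pairs; one reaction energy alone shifts by 11.6 kcal/mol in the median, at least double the 0.6 kcal/mol of a difference; what is measured is the change of level, not the error of either level. This pair: a change of 0.4 kcal/mol in the difference, within the 1.8 kcal/mol that covers eight pairs in ten; the ranking is the same both times: the trifluoromethyl member lies lower at B3LYP-D3(BJ)/def2-SVP and at ωB97M-V/def2-TZVP.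

How often such an estimate holds was counted on some computed cases of the class; for further cases it may hold less often.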